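The formyl member: `CC(C)/[CH:9]=[S+:2]/[O-:8].C[C:3](C)=[CH:7]C=O>>CC(C)[C@@H:9]1[S:2][O:8][C:3](C)(C)[C@@H:7]1C=O`

The trifluoromethyl member: `CC(C)/[CH:9]=[S+:2]/[O-:8].C[C:3](C)=[CH:7]C(F)(F)F>>CC(C)[C@@H:9]1[S:2][O:8][C:3](C)(C)[C@@H:7]1C(F)(F)F`

The two reactions shown share their class: either one, taken from left to right as drawn, is a 1,3-dipolar cycloaddition of a sulfine (a thiocarbonyl oxide) to an alkene.

The single change between the two structures is the group on C7: a formyl group in the formyl member, a trifluoromethyl group in the trifluoromethyl member. On the left-hand side of each reaction stand two separate molecules. One is the sulfine, drawn alike in both members: an isopropyl group on C9, C9 double-bonded to S2, and S2 bonded to O8, with a formal positive charge on S2 and a formal negative charge on O8. The other is the alkene, with two methyl groups on C3 and a double bond between C3 and C7, where C7 also bears a hydrogen. On the right-hand side of each reaction stands one neutral molecule with a ring of five atoms: C9, S2, O8, C3 and C7. This side has two bonds that the left-hand side lacks: the new bonds C9-C7 and O8-C3. C9-S2 drops to a single bond, and C7-C3 drops to a single bond. Both formal charges are gone. On each side, the changed group stands directly on C7, an atom whose bonds change; on the right-hand side, C7 is a ring atom bonded to C9 and C3.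

Only the kind of energy changes; level and medium stay B3LYP-D3(BJ)/def2-SVP and the gas phase; one definition serves both members: right-hand side less left-hand side, taken between the separate, relaxed molecules of the two sides; reactants and products keep the structures optimised at B3LYP-D3(BJ)/def2-SVP, where their harmonic frequencies are computed as well; two reaction energies within 1.0 kcal/mol of each other are too close to call; otherwise the more negative one is named as the lower; the zero-point-corrected energy of a molecule is its electronic energy together with what its harmonic vibrations hold at absolute zero.

The formyl member has a reaction energy of -40.2 kcal/mol in electronic energy, the trifluoromethyl member one of -44.5 kcal/mol; the trifluoromethyl member's reaction energy is the lower of the two, by 4.3 kcal/mol.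

In the zero-point-corrected energy the reaction energy of the formyl member is -35.9 kcal/mol and that of the trifluoromethyl member -39.5 kcal/mol, so that the trifluoromethyl member lies 3.6 kcal/mol lower.

The difference, the trifluoromethyl member's reaction energy less the formyl member's, is itself a reaction energy: that of a formal exchange, the trifluoromethyl member's reaction run forwards and the formyl member's run backwards.

The formyl member's reaction energy shifts by +4.3 kcal/mol between electronic energy and the zero-point-corrected energy; the trifluoromethyl member's shifts by +5.0 kcal/mol: the difference goes from -4.3 kcal/mol to -3.6 kcal/mol, a change of 0.7 kcal/mol.

In this class, where 480 pairs of 376 reactions are counted, signs aside, the median is 4.8 kcal/mol for a reaction energy's shift and 0.2 kcal/mol for a difference's change, and 0.4 kcal/mol bounds the change in eight pairs out of ten; a lower member is named in electronic energy in 374 pairs; in the zero-point-corrected energy that member stays lower in 360, gives way in none, and the call is too close in 14; this pair is part of that count.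

For a pair of the class that was not counted, the difference in electronic energy serves as the estimate in the zero-point-corrected energy, to within 0.4 kcal/mol eight times out of ten; the ranking is kept in 360 of 374 ranked pairs; one reaction energy alone shifts by 4.8 kcal/mol in the median, at least double the 0.2 kcal/mol of a difference; agreement between the two settings is counted; the accuracy of the harmonic treatment is a separate matter.

This pair: a change of 0.7 kcal/mol in the difference, outside the 0.4 kcal/mol that covers eight pairs in ten; the trifluoromethyl member stays the lower member, in electronic energy and in the zero-point-corrected energy.

How often such an estimate holds was counted on some computed cases of the class; for further cases it may hold less often.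

The def2-SVP basis is too small for the bonds of oxidised sulfur. The electronic reaction energies are better taken from ωB97M-V/def2-TZVP, which on the same geometries gives -34.8 kcal/mol for the formyl member and -35.1 kcal/mol for the trifluoromethyl member. By those values the two reaction energies are too close to rank. With zero-point energy, by the same corrections as above, they become -30.5 kcal/mol for the formyl member and -30.1 kcal/mol for the trifluoromethyl member, so there the two reaction energies are too close to rank.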